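The forecaster's first thought, seeing `C/[CH:6]=[C:8](C)/[N:1]=[C:2](/N)O` go to `C[CH:6]1[N:1]2[C:2](N)(O)[C:8]21C`, is that a four-atom chain would have to wrap onto itself until two three-membered rings share an edge. Let us put that on the board before we look at anything calculated. The chain reads C6, C8, N1, C2. As drawn, C6 and C8 share a double bond, N1 and C2 share another, and C8 is joined to N1 between them. C6 carries a methyl group and a hydrogen, C8 carries a methyl group, and C2 carries the amino and the hydroxyl group. In the product, C2-C8 forms and C6-N1 forms, so one small ring holds C6, C8 and N1 and the other holds C2, N1 and C8. C8-C6 drops to a single bond, and C2-N1 drops to a single bond as well.

From that picture the forecaster reasoned that both pi bonds would be given up for bonds inside fused small rings, and that the conjugation of the chain would go with them. It expected a product lying very high above the reactant. The forecaster inferred that the transition state should therefore be late, with both new bonds already short. On the barrier, the forecaster argued that the methyl groups would get in the way as the chain wraps round. It thought that lone-pair donation from the amino and hydroxyl groups would stabilise the reactant's carbon-nitrogen double bond, so that giving it up should cost extra. The forecaster pictured no cheaper relay through a charge-separated or open-shell intermediate, so it expected a very high barrier. On the two distances, the forecaster judged that C6-N1 would be the more advanced contact. It assumed that the groups around C2 would hold back C2-C8, which should thus be the longer of the two at the saddle point.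

Now we turn to the optimised saddle point, where the reacting atoms form a ring of four atoms. It is characterised by a single imaginary frequency of 332i cm-1. We start with the carbon-carbon contact, and the geometry has C2-C8 at 1.59 Å at the transition state, to be set beside C2-C8 at 1.48 Å at the product end of the path. The blind forecast of 2.15 Å for C2-C8 at the transition state is 0.56 Å longer than the calculated value. Next we look at the contact between the alkene end and the nitrogen, where we find C6-N1 at 2.24 Å. For this distance, the forecast of 1.95 Å for C6-N1 is 0.29 Å shorter than the calculated value.

How far along is each bond electronically? A word on conventions before we answer: charges are IAO charges and bond orders are Wiberg bond orders in the IAO basis, at B3LYP-D3(BJ)/def2-SVP. Among the forming bonds we read C2-C8 with a bond order of 0.72 at the transition state and C6-N1 with a bond order of 0.42. The two former double bonds appear as C8-C6 with a bond order of 1.35 and C2-N1 with a bond order of 1.19. Expressed as progress, C2-C8 stands at 76% of its change in bond order, while C6-N1 stands at 41% of its change in bond order. As for the sequence, along the path C2-C8 changes before C6-N1, and the path runs in one stage. Then comes the average: on average the two forming bonds stand at 59% of their change in bond order at the transition state. On the position of the saddle point, the blind forecast that the transition state would be late does not hold: this is a central transition state.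

That leaves the energies, and we fix the convention once: what follows is electronic energy at ωB97M-V/def2-TZVP on geometries from B3LYP-D3(BJ)/def2-SVP in the gas phase wherever nothing else is named, with each barrier counted from the minimum at the reactant end of the path. The far end of the path is reached with a reaction energy in electronic energy between the minima at the two ends of the path at ωB97M-V/def2-TZVP//B3LYP-D3(BJ)/def2-SVP in the gas phase that comes to 30.3 kcal/mol. For the climb itself we have three functionals on the same geometries. The optimisation level yields a 73.1 kcal/mol barrier in electronic energy above the minimum at the reactant end of the path at B3LYP-D3(BJ)/def2-SVP in the gas phase. A second functional supplies a 70.8 kcal/mol barrier in electronic energy above the minimum at the reactant end of the path at M06-2X/def2-TZVP//B3LYP-D3(BJ)/def2-SVP in the gas phase. The third, which is our reference, returns a 70.5 kcal/mol barrier in electronic energy above the minimum at the reactant end of the path at ωB97M-V/def2-TZVP//B3LYP-D3(BJ)/def2-SVP in the gas phase. Set against that number, the blind forecast of 62.0 kcal/mol for the barrier in electronic energy above the minimum at the reactant end of the path at ωB97M-V/def2-TZVP//B3LYP-D3(BJ)/def2-SVP in the gas phase lies 8.5 kcal/mol under the calculated value.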